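The ester group of `COC(=O)[c:3]1nc[cH:2][n:1][n:5]1` sits on C3, whose ring neighbour N5 is bonded to N1; N1 in turn is bonded to C2, which carries a hydrogen. The ring has six members, three of them nitrogen. On its other side, a nitrogen and a carbon bearing hydrogen link C3 back to C2. In `c1ccc([C:4]#[CH:8])nc1` the alkyne carbon C4 bears the pyridyl group and C8 bears a hydrogen. The whole step as drawn is `COC(=O)[c:3]1nc[cH:2][n:1][n:5]1.c1ccc([C:4]#[CH:8])nc1>>COC(=O)[c:3]1nc[cH:2][cH:8][c:4]1-c1ccccn1.[N:1]#[N:5]`. C3-C4 and C2-C8 form, while C3-N5 and N1-C2 break. The pairing joins the ester-bearing carbon to the pyridyl-bearing carbon, and the two hydrogen-bearing carbons to each other. The new ring thus has its ester group and its pyridyl group on neighbouring atoms.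

The step drawn here, read from left to right, is a Diels-Alder reaction of a triazine or pyridazine with an alkyne in which dinitrogen leaves in the same kinetic step. From the saddle point the path followed at this level leads down to the aromatic ring and N2 and passes the bicyclic adduct's geometry without stopping at a minimum.

The forecaster reasoned that the ester group and the three ring nitrogens would lower the unoccupied orbitals of the ring. The forecaster judged that the alkyne would be the poor partner, stiff and linear. The pyridyl group should neither help nor hinder much. The forecaster thought these opposing effects should fix the barrier. For the overall energy, the forecaster reasoned that the new ring and the dinitrogen triple bond would release much more than the lost carbon-nitrogen bonds and the alkyne pi bond would cost.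

Energies are given in electronic energy at ωB97M-V/def2-TZVP//B3LYP-D3(BJ)/def2-SVP in the gas phase, unless something else is named, and a barrier is counted from the separated molecules. The climb to the saddle point is a barrier in electronic energy above the separated molecules at ωB97M-V/def2-TZVP//B3LYP-D3(BJ)/def2-SVP in the gas phase that comes to 20.7 kcal/mol. The blind forecast of 26.0 kcal/mol for the barrier in electronic energy above the separated molecules at ωB97M-V/def2-TZVP//B3LYP-D3(BJ)/def2-SVP in the gas phase lies 5.3 kcal/mol over the calculated value.

Turning to other levels, on the geometries optimised at B3LYP-D3(BJ)/def2-SVP, the saddle point's and those of the minima on both sides, the barrier in electronic energy above the separated molecules in the gas phase comes to 14.1 kcal/mol at B3LYP-D3(BJ)/def2-SVP, 17.7 kcal/mol at M06-2X/6-31G(d), 14.8 kcal/mol at PBE0-D3(BJ)/def2-TZVP, 20.4 kcal/mol at ωB97X-D/6-311+G(d,p) and 20.7 kcal/mol at ωB97M-V/def2-TZVP. Taking the alternatives in turn, in electronic energy in the gas phase, the change from B3LYP-D3(BJ)/def2-SVP to M06-2X/6-31G(d)//B3LYP-D3(BJ)/def2-SVP raises the barrier, counted from the separated molecules, by 3.6 kcal/mol. Beside that, in electronic energy in the gas phase, the change from B3LYP-D3(BJ)/def2-SVP to PBE0-D3(BJ)/def2-TZVP//B3LYP-D3(BJ)/def2-SVP moves the barrier, counted from the separated molecules, by 0.7 kcal/mol, which counts as about the same. The third alternative completes the comparison: in electronic energy in the gas phase, the change from B3LYP-D3(BJ)/def2-SVP to ωB97X-D/6-311+G(d,p)//B3LYP-D3(BJ)/def2-SVP raises the barrier, counted from the separated molecules, by 6.3 kcal/mol.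

To begin on the solvents, going from the gas phase to a conductor-like polarizable continuum model of acetonitrile at B3LYP-D3(BJ)/def2-SVP, in electronic energy, raises the barrier, counted from the separated molecules, by 1.3 kcal/mol. With the other model of that solvent, going from the gas phase to the SMD (solvation model based on density) continuum model of acetonitrile at B3LYP-D3(BJ)/def2-SVP, in electronic energy, raises the barrier, counted from the separated molecules, by 2.0 kcal/mol. Passing to the second solvent, going from the gas phase to a conductor-like polarizable continuum model of toluene at B3LYP-D3(BJ)/def2-SVP, in electronic energy, moves the barrier, counted from the separated molecules, by 0.8 kcal/mol, which counts as about the same. Finally, going from the gas phase to the SMD (solvation model based on density) continuum model of toluene at B3LYP-D3(BJ)/def2-SVP, in electronic energy, raises the barrier, counted from the separated molecules, by 2.4 kcal/mol.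

The step ends at a -100.4 kcal/mol reaction energy in electronic energy between the minima at the two ends of the path at ωB97M-V/def2-TZVP//B3LYP-D3(BJ)/def2-SVP in the gas phase. The geometries' own level gives a -96.8 kcal/mol reaction energy in electronic energy between the minima at the two ends of the path at B3LYP-D3(BJ)/def2-SVP in the gas phase. The separated sides show a -104.9 kcal/mol reaction energy in electronic energy between the separate, relaxed molecules of the two sides at ωB97M-V/def2-TZVP//B3LYP-D3(BJ)/def2-SVP in the gas phase. The blind forecast of -76.0 kcal/mol for the reaction energy in electronic energy between the separate, relaxed molecules of the two sides at ωB97M-V/def2-TZVP//B3LYP-D3(BJ)/def2-SVP in the gas phase lies 28.9 kcal/mol over the calculated value.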